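Which bonds have to be made and which broken in `C=C[C:6]#[N+:1][O-:2].C[C:9](C)=[N:8]CC#N>>C=C[C:6]1=[N:1][O:2][C:9](C)(C)[N:8]1CC#N`? Two new bonds form, C6-N8 and O2-C9, and in the drawing nothing breaks outright. Look at the left side and you find two molecules. The nitrile oxide `C=C[C:6]#[N+:1][O-:2]` carries a formal plus charge on N1 and a formal minus charge on O2. The imine `C[C:9](C)=[N:8]CC#N` has its carbon-nitrogen double bond between C9 and N8. On the right stands one molecule, `C=CC1=NOC(C)(C)N1CC#N`. As drawn, from left to right, this step is a 1,3-dipolar cycloaddition of a nitrile oxide to an imine.

What becomes of the bonds that are already there? C6-N1 is a triple bond in the nitrile oxide and a double bond in the product. N8-C9 drops to a single bond. N1-O2 is a single bond in both drawings, and the product carries no formal charges on N1 or O2.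

Now walk round the reacting atoms with me. What does each of them bear? C6 carries a vinyl group, and the carbon-carbon double bond of that group stands unchanged in the product. C9 carries two methyl groups. N8 carries a methylene group, and that methylene group carries a cyano group, whose carbon-nitrogen triple bond also stands unchanged. N1 and O2 bear no substituent at all.

How many neighbours does each atom have on the two sides? C6 has two in the nitrile oxide and three in the product. C9 has three in the imine and four in the product. N8 has two and then three, O2 has one and then two, and N1 has two on both sides.

And what do the new bonds build? In the product, C6, N1, O2, C9 and N8 are joined in sequence, and N8 is bonded back to C6. There, C9 stands between O2 and N8, and N8 stands between C9 and C6. At the saddle point the reacting atoms form a ring of five atoms.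

How far a bond has come means the share that it has made of its change in Wiberg bond order between the path's two ends; energies are electronic, at B3LYP-D3(BJ)/def2-SVP, in the gas phase, counted from the complex of the two partners. 15.1 kcal/mol up to the saddle point, -28.0 kcal/mol from end to end of the path. At the saddle point C6-N8 measures 2.04 Å (bond order 0.32) and O2-C9 measures 2.44 Å (bond order 0.15). The 35 steps of its class, computed alike, have a median of 24% for how far the two forming bonds have come at the saddle point, and eight of ten lie between 20% and 27%; here it is 24% on the mean: this step lies inside that span. These steps split at their median reaction energy, -33.2 kcal/mol: the more downhill half has its saddle points at a median of 23%, the other half at 25%: in this class the bonds have come less far at the saddle points of the more downhill steps; this step is of the less downhill half. The 154 classes computed alike, cut in three by their median reaction energies: in the most downhill third (-108.0 kcal/mol to -35.0 kcal/mol) the classes' saddle points lie at a median of 26%, in the middle third at 39%, in the third at the uphill end (-10.0 kcal/mol to +38.3 kcal/mol) at 51%; this step's class, at -33.2 kcal/mol, is of the middle third; for related steps textbooks know this direction, the more downhill the earlier the saddle point, as the Hammond postulate. Within 4 points of the median of this step's class: there lie eight of ten or more of its steps, and so much a next step of the class has to allow for; less far the more downhill that next step is. B3LYP-D3(BJ)/def2-SVP puts this step's reaction energy too high: on the same geometries ωB97M-V/def2-TZVP gives -36.2 kcal/mol. At ωB97M-V/def2-TZVP the median reaction energy for this step's class would be about -41 kcal/mol in place of -33.2 kcal/mol.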